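What sits on the reacting atoms? The step reads `[CH2:8]=[NH+:6][CH2-:2].C[C:7]#[C:3]C(F)F>>C[C:7]1=[C:3](C(F)F)[CH2:2][NH:6][CH2:8]1`. C7 carries a methyl group and C3 a difluoromethyl group, while C2 and C8 are plain methylene ends on either side of N6. The step drawn here, read from left to right, is a 1,3-dipolar cycloaddition of an azomethine ylide to an alkyne. Here partner A is `[CH2:8]=[NH+:6][CH2-:2]`, which bears C2, N6 and C8, and partner B is `C[C:7]#[C:3]C(F)F`, which bears C3 and C7.

What has to change? C8-C7 forms and C2-C3 forms, C8-N6 drops to a single bond, and C7-C3 drops to a double bond. The product is a five-membered ring. The drawing leaves two things open: do the new bonds close evenly, and how high is the climb?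

The forecaster reasoned that the difluoromethyl group on C3 would pull the barrier down. The methyl group on C7 should push it back up. The forecaster assumed that C2 and C8 would be electronically equivalent, so that any imbalance would have to come from partner B. The forecaster judged that C3 would be the more electron-poor carbon, though that is probably C7, and mistook C3 for the less shielded one, when difluoromethyl is in fact bulkier than methyl. On the forecaster's premises, C2 should close on C3 ahead of C8 closing on C7, and the forecaster expected C2-C3 to be the shorter bond at the transition state.

How far apart are the reacting carbons at the saddle point? The optimised structure has C8-C7 at 2.56 Å and C2-C3 at 2.55 Å at the transition state. The product end of the path has C8-C7 at 1.52 Å at the product end of the path and C2-C3 at 1.52 Å. The blind forecast of 2.33 Å for C8-C7 at the transition state came out 0.23 Å too short. The forecast of 2.22 Å for C2-C3 came out 0.33 Å too short.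

For the bond orders, the charges are IAO charges and the bond orders are of Wiberg's kind, in the IAO basis, at B3LYP-D3(BJ)/def2-SVP. How far has each forming bond come? C8-C7 stands at 18% of its change in bond order at the transition state, and C2-C3 stands at 17% of its change in bond order. For the pair, the calculation gives a synchronicity of 0.97 at the transition state. On the sequence of the two bonds, the blind forecast that C2-C3 would be further along than C8-C7 at the transition state does not hold: C8-C7 and C2-C3 are about equally far along at the transition state. Along the path C8-C7 and C2-C3 change together. The transition state is early.

Where do the other bonds stand at that point? In the same structure the calculation has C7-C3 with a bond order of 2.59 at the transition state, next to C8-N6 with a bond order of 1.37 and N6-C2 with a bond order of 1.38.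

Which partner gives up charge on the way there? Partner A has given up 0.14 e of charge at the transition state, and partner B has taken up 0.14 e of charge at the transition state. As for the frontier orbitals, the gap from the HOMO of partner B to the LUMO of partner A at B3LYP-D3(BJ)/def2-SVP, 7.9 eV, is larger than the gap from the HOMO of partner A to the LUMO of partner B at B3LYP-D3(BJ)/def2-SVP, 4.6 eV.

How high is the climb? For the energies, the level is ωB97M-V/def2-TZVP//B3LYP-D3(BJ)/def2-SVP in the gas phase, the energies are given in electronic energy and a barrier is counted from the complex of the two partners, unless something else is named. How much hangs on the functional? Across the methods tried, the barrier in electronic energy above the complex of the two partners in the gas phase, always with the saddle point and the minima on both sides as optimised at B3LYP-D3(BJ)/def2-SVP, comes to 5.3 kcal/mol at B3LYP-D3(BJ)/def2-SVP, 6.8 kcal/mol at B3LYP/6-31G(d), 4.0 kcal/mol at M06-2X/6-311+G(d,p), 5.1 kcal/mol at ωB97X-D/6-311+G(d,p) and 4.5 kcal/mol at ωB97M-V/def2-TZVP. The blind forecast of 9.0 kcal/mol for the barrier in electronic energy above the complex of the two partners at ωB97M-V/def2-TZVP//B3LYP-D3(BJ)/def2-SVP in the gas phase came out 4.5 kcal/mol too high.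

Where does the step end? It ends with a reaction energy of -83.5 kcal/mol at ωB97M-V/def2-TZVP//B3LYP-D3(BJ)/def2-SVP in the gas phase, in electronic energy, between the minima at the two ends of the path.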